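How far apart do two kinds of calculation put the barrier of the step `CN(C)C(=O)[C:3]1=[CH:7][C@H:11]2[CH:8]=[CH:4][C@@H:9]1[CH2:1][CH2:2]2>>CN(C)C(=O)[c:3]1[cH:7][cH:11][cH:8][cH:4][cH:9]1.[CH2:1]=[CH2:2]`, and what is to be allowed for on a next step of its class? C11-C2 and C9-C1 have to break, and C1-C2 rises to a double bond; no bond forms between atoms that are unbonded in the reactant. The step drawn here, read from left to right, is a retro-Diels-Alder loss of an alkene from a bicyclooctadiene to an arene.

The reactant is a bicyclic carbon frame of eight ring atoms that carries one dimethylamide group. C9 and C11 are its two bridgeheads, and each bears one hydrogen. Three two-carbon bridges join them: C3 and C7, linked by a double bond; C4 and C8, linked by a double bond; and C1 and C2, linked by a single bond. Each pair of bridges makes a six-membered ring with the bridgeheads, which gives three such rings. The dimethylamide group stands on C3 through its carbonyl carbon, and C3 bears no hydrogen. C7, C4 and C8 bear one hydrogen each, C1 and C2 two each. C3 and C4 are bonded to C9, while C7 and C8 are bonded to C11. The two breaking bonds therefore differ as drawn: C9-C1 starts from the bridgehead next to the substituted carbon C3, and C11-C2 from the bridgehead next to C7, which bears hydrogen.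

New in the product is a benzene ring made of C3, C7, C11, C8, C4 and C9. C11-C7, C11-C8, C3-C9 and C9-C4 gain double-bond character, and C7-C3 and C4-C8 become ring bonds of the arene. C3 bears the dimethylamide group and the other five ring atoms one hydrogen each. C1 and C2 form ethene.

On geometries from B3LYP-D3(BJ)/def2-SVP throughout: electronic energies in the gas phase, with barriers from the reactant at its lowest located minimum. At B3LYP-D3(BJ)/def2-SVP this step's barrier is 28.1 kcal/mol, at ωB97M-V/def2-TZVP 34.4 kcal/mol: a move by +6.3 kcal/mol. That move has a median of +6.8 kcal/mol in its class (78 steps computed alike) and runs from +6.0 kcal/mol to +8.0 kcal/mol in eight of ten: this step lies inside that span. In eight of ten or more of these steps the class's median, added to the barrier at B3LYP-D3(BJ)/def2-SVP, gave the barrier at ωB97M-V/def2-TZVP to within 1.2 kcal/mol: on a next step of the class computed alike allow for that much. Held against this step: the sum, 34.9 kcal/mol, lies 0.5 kcal/mol from the barrier at ωB97M-V/def2-TZVP, 34.4 kcal/mol: inside the allowance.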